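`C[C:7](=O)[O:1][C:3](O)=[C:8]=N`

Making C8-C7 and breaking C7-O1 are the two jobs in this reaction: `C[C:7](=O)[O:1][C:3](O)=[C:8]=N>>[H]/N=[C:8](/[C:7](C)=O)[C:3](O)=[O:1]`. A carbon-carbon bond forms, a carbon-oxygen bond breaks, a carbon-oxygen single bond becomes a double bond and a carbon-carbon double bond becomes a single bond: this pattern the step shares with the other members of its class, steps that start from one molecule, all from a public data set, all recomputed alike. In the steps of one class the same bonds change and the same ones share an atom; the members have at most 10 non-hydrogen atoms.

The starting material is a ketenimine with an acetate ester on its end carbon, C3. C7 is the acetyl carbon: it carries a methyl group and a carbonyl oxygen, and its third neighbour is O1, the ester oxygen. O1 links C7 to C3. C3 also carries a hydroxyl group and is double-bonded to C8. C8 is the middle carbon of the cumulated chain, with a second double bond running on to a nitrogen that bears one hydrogen. C8 has no hydrogen of its own, and C3 is its only carbon neighbour in the starting material. The acetyl group has to travel from O1 to C8, across C3. At the saddle point, C7, O1, C3 and C8 form a ring of four atoms. C3-O1 rises to a double bond and C3-C8 drops to a single bond. The product is an open-chain imino acid: C8 now bears the acetyl group on its imine carbon, and C3, with O1 as its carbonyl oxygen, is the carbon of a carboxylic acid.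

On geometries from B3LYP-D3(BJ)/def2-SVP throughout: electronic energies in the gas phase, with barriers from the minimum at the reactant end of the path. From B3LYP/def2-SVP to B3LYP-D3(BJ)/def2-SVP this step's barrier goes from 40.6 kcal/mol to 39.2 kcal/mol: by -1.4 kcal/mol. In its class, 82 steps computed alike, the same change comes to -0.6 kcal/mol in the median and to between -1.8 kcal/mol and -0.1 kcal/mol in eight of ten: this step lies inside that span. The class's median move, -0.6 kcal/mol, is smaller than the allowance, so it is the allowance that counts; the barrier at B3LYP-D3(BJ)/def2-SVP of a next step computed alike is estimated by its barrier at B3LYP/def2-SVP with the class's median added, give or take 1.2 kcal/mol: the sum lay that near in eight of ten or more of the steps counted. Taken as it is, this step's barrier at B3LYP/def2-SVP misses the one at B3LYP-D3(BJ)/def2-SVP by 1.4 kcal/mol; with the median added it reads 40.0 kcal/mol and misses by 0.8 kcal/mol: within the allowance. This step belongs to the 82 steps counted.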